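The reaction as drawn, `Fc1ccc([C:1]#[N+:7][CH2-:6])cc1.N#CC[N:9]=[CH2:3]>>N#CC[N:9]1[CH2:6][N:7]=[C:1](c2ccc(F)cc2)[CH2:3]1`, calls for two new bonds, C1-C3 and C6-N9. The drawing marks nothing as broken outright, yet C3-N9 drops to a single bond and C1-N7 drops from a triple to a double bond. C6-N7 is drawn single on both sides, and what the calculation makes of it stays an open question. The step drawn here, read from left to right, is a 1,3-dipolar cycloaddition of a nitrile ylide to an imine. Partner A is `[CH2-:6][N+:7]#[C:1]c1ccc(F)cc1`, which bears C1, C6 and N7, and partner B is `[CH2:3]=[N:9]CC#N`, which bears C3 and N9. C1 carries a fluorinated phenyl ring, C6 is a methylene end, C3 is a methylene end as well, and N9 carries a cyanomethyl group. The product is drawn with a five-membered ring.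

What has to be known before anything can be said about this step? How long are the new bonds at the saddle point, how far has each come, which partner gives electrons, what does it cost to bend each partner, and how high is the climb? Begin with distance, the plainest thing a structure can state. The optimised saddle point shows C1-C3 at 2.23 Å and C6-N9 at 2.57 Å at the transition state. For comparison, the product has C1-C3 at 1.52 Å at the product end of the path and C6-N9 at 1.47 Å.

A distance alone gives no scale of progress, and a second measure is needed. The charges are IAO charges and the bond orders are of Wiberg's kind, in the IAO basis, at B3LYP-D3(BJ)/def2-SVP. How far has each new bond come on that measure? C1-C3 has covered 30% of the way to its product bond order at the transition state, and C6-N9 has covered 18% of the way to its product bond order. On average the two forming bonds stand at 24% of their change in bond order, and the transition state is early. And the bonds already in place, including the open case of C6-N7? The optimised structure has a C3-N9 bond order of 1.66 at the transition state and a C6-N7 bond order of 1.54.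

Which partner gives electrons? Each atom has to be read beside its own reactant value. On partner A, the calculation places C1 with a charge of -0.07 e at the reactant end of the path and C1 with a charge of 0.04 e at the transition state. At its other reacting carbon stands C6 with a charge of -0.29 e at the reactant end of the path, paired with C6 with a charge of -0.20 e at the transition state. On partner B, the nitrogen has N9 with a charge of -0.26 e at the reactant end of the path and N9 with a charge of -0.34 e at the transition state. Three atoms are only a sample of the two molecules, and the frontier orbitals are the next place to look. The gap from the HOMO of partner A to the LUMO of partner B at B3LYP-D3(BJ)/def2-SVP, 4.6 eV, is smaller than the gap from the HOMO of partner B to the LUMO of partner A at B3LYP-D3(BJ)/def2-SVP, 6.1 eV.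

The remaining questions concern energy. Energies are given in electronic energy at ωB97M-V/def2-TZVP//B3LYP-D3(BJ)/def2-SVP in the gas phase, unless something else is named, and a barrier is counted from the complex of the two partners. What does it take to bend each partner into shape? The electronic distortion energy of partner A at B3LYP-D3(BJ)/def2-SVP in the gas phase, 8.7 kcal/mol, is larger than that of partner B, 6.8 kcal/mol. And what passes between the partners once they are bent? The calculation gives an electronic interaction energy of -17.3 kcal/mol between the two distorted partners at the transition state at B3LYP-D3(BJ)/def2-SVP in the gas phase.

How high, then, is the climb? For this step the computed answer is a barrier of 5.9 kcal/mol in electronic energy above the complex of the two partners at ωB97M-V/def2-TZVP//B3LYP-D3(BJ)/def2-SVP in the gas phase. One question remains: where does the step end? It ends with a reaction energy of -66.2 kcal/mol in electronic energy between the minima at the two ends of the path at ωB97M-V/def2-TZVP//B3LYP-D3(BJ)/def2-SVP in the gas phase.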